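Which groups sit on the reacting atoms of this step, `C/[N:2]=[C:1](\C)[CH:4]([NH2:9])[CH2:8]C>>[H]/[N:9]=[CH:4]/[C:1](C)([NH:2]C)[CH2:8]C`? In the reactant, `C[CH2:8][CH:4]([NH2:9])/[C:1](C)=[N:2]/C`, C1 is the carbon of an imine. It is double-bonded to N2, which carries a methyl group, and it bears a methyl group of its own and no hydrogen. Next to it stands C4, which bears one hydrogen, the amino group on N9 and C8, the methylene end of an ethyl group. H9 is one of the two hydrogens on N9. The chain is open, with no ring as drawn, and the molecule is neutral.

By its class are meant the steps of two public data sets, computed anew, that share its pattern of bonds formed, broken and changed in order between the same elements.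

Which bonds change? Two bonds form and two break. The ethyl group changes carbon: C4-C8 breaks and C8-C1 forms, with C8 keeping its methyl group and its two hydrogens. H9 changes nitrogen: N9-H9 breaks and N2-H9 forms. Between the same atoms, C1-N2 drops to a single bond and C4-N9 rises to a double bond. At the saddle point the reacting atoms C1, N2, H9, N9, C4 and C8 form a ring of six atoms.

What is new in the product, `[H]/[N:9]=[CH:4]/[C:1](C)([CH2:8]C)[NH:2]C`? It is an isomer of the reactant, open-chained and neutral as well. C1 is now a quaternary carbon bearing methyl, ethyl, the methylamino nitrogen N2 and C4. C4 and N9 make up a new imine, with one hydrogen on each of the two atoms.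

Gas phase, electronic energies, barriers from the minimum at the reactant end of the path; the geometries come from B3LYP-D3(BJ)/def2-SVP. At M06-2X/def2-TZVP this step's barrier is 58.7 kcal/mol, at ωB97M-V/def2-TZVP 59.4 kcal/mol: a move by +0.7 kcal/mol. The class's own record, 42 steps computed alike: a median move of +0.7 kcal/mol, eight of ten from -0.6 kcal/mol to +1.6 kcal/mol: this step lies inside that span. A next step of this class computed alike: its barrier at M06-2X/def2-TZVP plus the class's median, give or take 1.3 kcal/mol, is what to expect at ωB97M-V/def2-TZVP: it held in eight of ten or more of these steps. On this step itself 58.7 kcal/mol with the median added gives 59.4 kcal/mol, 0.0 kcal/mol from the 59.4 kcal/mol at ωB97M-V/def2-TZVP: within that allowance; without the median added the miss is 0.7 kcal/mol; this step is one of the 42 steps counted.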